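What can be read off before any energy enters? The step as drawn is `[CH:5]#[N+:2][NH-:9].CC(=O)OCC[C:4]#[CH:3]>>CC(=O)OCC[c:4]1[cH:5][n:2][nH:9][cH:3]1`. In the first molecule, C5 carries one hydrogen and is triply bonded to N2, which bears the formal positive charge; N9 carries one hydrogen and the formal negative charge. In the second molecule, C3 is the terminal alkyne carbon with its hydrogen, and C4 carries a two-carbon chain that ends at the oxygen of an ester group. That chain is the only substituent on the reacting atoms other than hydrogen. As drawn, from left to right, this step is a 1,3-dipolar cycloaddition of a nitrile imine to an alkyne.

Which bonds have to be made? Two bonds form, C5-C4 and N9-C3, and the drawn product has a five-membered ring with the chain still on C4. At the saddle point, the reacting atoms form a ring of five atoms. That saddle point and the minima on both sides were optimised at B3LYP-D3(BJ)/def2-SVP, and the other levels are single points on those geometries.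

Three things remain open. How high is the barrier, what is the reaction energy, and how far does each number differ from level to level? Energies are given in electronic energy at B3LYP-D3(BJ)/def2-SVP in the gas phase and a barrier is counted from the separated molecules, unless something else is named. The geometry's own level comes first, and the step has to pass a 7.2 kcal/mol barrier at B3LYP-D3(BJ)/def2-SVP in the gas phase, in electronic energy, above the separated molecules. For the two ends of the step, the calculation has a -109.8 kcal/mol reaction energy at B3LYP-D3(BJ)/def2-SVP in the gas phase, in electronic energy, between the separate, relaxed molecules of the two sides.

Can one level be trusted to speak alone? Change the basis set and see. Here the step has a 9.3 kcal/mol barrier at B3LYP-D3(BJ)/def2-TZVP//B3LYP-D3(BJ)/def2-SVP in the gas phase, in electronic energy, above the separated molecules. What is the shift against the starting value? From B3LYP-D3(BJ)/def2-SVP to B3LYP-D3(BJ)/def2-TZVP//B3LYP-D3(BJ)/def2-SVP the barrier, counted from the separated molecules, rises by 2.1 kcal/mol; both barriers are in electronic energy in the gas phase. The two ends need the same check, and they stand at a -100.9 kcal/mol reaction energy at B3LYP-D3(BJ)/def2-TZVP//B3LYP-D3(BJ)/def2-SVP in the gas phase, in electronic energy, between the separate, relaxed molecules of the two sides.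

What happens under another functional, with the original basis set back in place? The saddle point now lies at a 6.6 kcal/mol barrier at PBE0-D3(BJ)/def2-SVP//B3LYP-D3(BJ)/def2-SVP in the gas phase, in electronic energy, above the separated molecules. The size of that shift still has to be stated. From B3LYP-D3(BJ)/def2-SVP to PBE0-D3(BJ)/def2-SVP//B3LYP-D3(BJ)/def2-SVP the barrier, counted from the separated molecules, moves by 0.6 kcal/mol: the two values count as about the same; both barriers are in electronic energy in the gas phase. One last check remains, on the ends of the step, and this level assigns them a -120.8 kcal/mol reaction energy at PBE0-D3(BJ)/def2-SVP//B3LYP-D3(BJ)/def2-SVP in the gas phase, in electronic energy, between the separate, relaxed molecules of the two sides.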